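`N#CC[N:2]=[N+:7]=[N-:4].O=[N+]([O-])c1cccc(C[C:5]#[CH:8])c1`

What happens when this azide meets this alkyne, and how high is the barrier?

Two bonds have to be made, N2-C5 and N4-C8, and none has to break outright. Here is the step as drawn: `N#CC[N:2]=[N+:7]=[N-:4].O=[N+]([O-])c1cccc(C[C:5]#[CH:8])c1>>N#CC[n:2]1[n:7][n:4][cH:8][c:5]1Cc1cccc([N+](=O)[O-])c1`. The step drawn here, read from left to right, is a 1,3-dipolar cycloaddition of an azide to an alkyne.

Take the structures one at a time. Read the left side from the azide, `N#CC[N:2]=[N+:7]=[N-:4]`. Its three nitrogens stand in a chain, N2, N7, N4; N2 carries a methylene group with the cyano group on it, and N4 is the free end of the chain. The alkyne, `[CH:8]#[C:5]Cc1cccc([N+](=O)[O-])c1`, has its triple bond between C5 and C8: C8 bears a hydrogen, and C5 bears a methylene group that leads to a benzene ring with a nitro group.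

On the right stands `N#CC[n:2]1[n:7][n:4][cH:8][c:5]1Cc1cccc([N+](=O)[O-])c1`, with a five-membered ring of three nitrogens and two carbons. Go round that ring by its labels: N2, N7, N4, C8, C5, and back to N2. N2 is joined to C5 and N4 to C8, the two new bonds, so the two methylene groups stand on neighbouring ring atoms. The methylene on N2 still carries the cyano group, and the methylene on C5 still leads to the ring with the nitro group. Both C5-C8 and N7-N4 lie in that ring as drawn.

Two conventions come next. Throughout, the level is B3LYP-D3(BJ)/def2-SVP in the gas phase, the energies are given in electronic energy and a barrier is counted from the complex of the two partners, unless something else is named. Likewise, by bond order is meant the Wiberg bond order in the IAO basis, by charge the IAO charge.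

To follow the path, look at the atom pairs N2 with C5 and N4 with C8: 24% of the way along the stretch of the path in which the bonds change, the electronic energy at B3LYP-D3(BJ)/def2-SVP in the gas phase lies 19.5 kcal/mol above the complex of the two partners; N2-C5 measures 2.33 Å (bond order 0.19), N4-C8 measures 2.14 Å (0.28).

Now the open points, one question at a time. Where does the transition state lie? The transition state comes at 30% of the stretch of the path in which the bonds change. How far have the two forming bonds changed at that point? The two forming bonds have made 23% of their change in bond order at the transition state, on average: by that measure (under 40% early, over 60% late) it is early; where it lies on the way, in per cent of the stretch, is another measure. Along the path the bonds change in one stage. How high does the transition state stand? The calculation gives a barrier of 19.8 kcal/mol in electronic energy above the complex of the two partners at B3LYP-D3(BJ)/def2-SVP in the gas phase. Right beside it stands a barrier of 24.0 kcal/mol in electronic energy above the complex of the two partners at ωB97M-V/def2-TZVP//B3LYP-D3(BJ)/def2-SVP in the gas phase.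

The path carries on, so look again at N2-C5 and N4-C8: 74% of the way along the stretch of the path in which the bonds change, the electronic energy at B3LYP-D3(BJ)/def2-SVP in the gas phase lies 17.6 kcal/mol below the complex of the two partners; N2-C5 measures 1.83 Å (bond order 0.82), N4-C8 measures 1.51 Å (1.08). The point at 74% of that stretch is not the path's end: its energy stands 48.2 kcal/mol above the minimum at the product end of the path. The step comes with a reaction energy that comes to -65.8 kcal/mol in electronic energy between the minima at the two ends of the path at B3LYP-D3(BJ)/def2-SVP in the gas phase.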